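`C[C:5]1(C)OC(N)[C:7]1(O)[OH:4]>>C[CH:5](C)OC(N)[C:7](O)=[O:4]` sets the bonds that change side by side. The reactant as drawn is a four-membered cyclic ether whose ring holds a carbon with two methyl groups, the ring oxygen, a carbon with an amino group and a carbon with two hydroxyl groups; the product is an open-chain carboxylic acid with an isopropyl ether. C5-C7 breaks, O4-H4 breaks and C5-H4 forms.

Reactant end of the path, transition state, product end: in that order, the Wiberg orders (IAO basis, at B3LYP-D3(BJ)/def2-SVP) of the bonds that change: C5-H4 0.00, 0.23, 0.92; O4-H4 0.85, 0.33, 0.01; C5-C7 0.90, 0.38, 0.00; C7-O4 0.98, 1.15, 1.79. O4-H4 is the bond of one of the two hydroxyl groups on the ring carbon C7, and C5-H4 joins that hydrogen to the carbon that bears the two methyl groups; among the bonds that form or break the one furthest along at the transition state is O4-H4, which breaks, at 62% of its change in bond order; the one least far along is C5-H4, which forms, at 25%. Over the bonds that form or break (C5-H4, O4-H4 and C5-C7), and not over those that only change their order, the synchronicity at the transition state comes to 0.76; at 1 all of them would have gone through the same share of their change in bond order. In the mode that belongs to the single imaginary frequency of 2139i cm-1 at the transition state, C5-H4 has the largest share of the stretching of the three forming and breaking bonds: 58%.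

Atom by atom, the IAO charge, at B3LYP-D3(BJ)/def2-SVP, in e at the reactant end of the path, the transition state, the product end: H4 0.34, 0.35, 0.12; O4 -0.53, -0.61, -0.45; C7 0.38, 0.48, 0.51; C5 0.20, 0.05, 0.11. C5 is the ring carbon next to the ether oxygen, bonded to two methyl groups and, across the ring bond, to C7; on the way to the transition state C5 has become more negative by 0.15 e: the largest such shift among the named atoms. The Wiberg orders of an atom's own changing bonds, summed at the reactant end of the path, then at the transition state, then at the product end: C5 (C5-H4 and C5-C7): 0.90, 0.61, 0.92, with its lowest value at the transition state.

With H4, O4, C7 and C5 as a ring of four atoms at the transition state, the opening of the cyclic ether to the acid has, in the calculation, a barrier in electronic energy above the minimum at the reactant end of the path at ωB97M-V/def2-TZVP//B3LYP-D3(BJ)/def2-SVP in the gas phase that comes to 68.1 kcal/mol.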